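The step as drawn is `C[Si](C)(C)[C:7](=[CH2:6])[CH2:4][O:5][C:1]#[N:8]>>C[Si](C)(C)[C:7]([CH2:6][N:8]=[C:1]=[O:5])=[CH2:4]`, and a trimethylsilyl group sits on C7, the middle carbon of the three-carbon unit C4, C7 and C6. As drawn, from left to right, this step is a [3,3]-sigmatropic rearrangement of an allylic cyanate or thiocyanate to an isocyanate or isothiocyanate.

In the reactant `[CH2:6]=[C:7]([CH2:4][O:5][C:1]#[N:8])[Si](C)(C)C`, C6 is a methylene end joined to C7 by a double bond. C4 is a methylene carbon joined to C7 by a single bond, and it bears O5. O5 links C4 to C1, the carbon of the cyano group, and C1 is joined to N8 by a triple bond. The silicon atom carries three methyl groups and is attached to C7, outside the reacting chain. That chain runs C6, C7, C4, O5, C1, N8, and its two ends, C6 and N8, are unbonded in the reactant.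

One bond forms and one breaks: N8-C6 forms, and O5-C4 breaks. The other four bonds of the chain keep their atoms and change their order. C1-O5 rises to a double bond, C4-C7 rises to a double bond, C7-C6 drops to a single bond, and N8-C1 passes from a triple to a double bond. At the saddle point, the reacting atoms form a ring of six atoms.

The product is `[CH2:4]=[C:7]([CH2:6][N:8]=[C:1]=[O:5])[Si](C)(C)C`. In it, N8 bears C6 and is doubly bonded to C1, and O5 is a terminal oxygen on C1, which completes the isocyanate group. C6 is a methylene carbon carrying that group, and C4 is the methylene end of the new double bond at the silylated carbon C7.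

Counted from the reactant at its lowest located minimum: electronic energies, gas phase, geometries from B3LYP-D3(BJ)/def2-SVP throughout. The barrier of this step: 15.2 kcal/mol at B3LYP-D3(BJ)/def2-SVP; 12.9 kcal/mol at B3LYP-D3(BJ)/def2-TZVP; the move, -2.3 kcal/mol. Over 165 steps of the class, computed alike, that change has a median of -2.1 kcal/mol; its middle eight tenths run from -2.6 kcal/mol to -0.8 kcal/mol: this step lies inside that span. A next step of this class computed alike: its barrier at B3LYP-D3(BJ)/def2-SVP plus the class's median, give or take 1.3 kcal/mol, is what to expect at B3LYP-D3(BJ)/def2-TZVP: it held in eight of ten or more of these steps. This step's own sum, 13.1 kcal/mol, misses its barrier at B3LYP-D3(BJ)/def2-TZVP by 0.2 kcal/mol: within the allowance.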